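Groups first, read off the structures in `FC(F)(F)c1ccc(/[CH:4]=[CH:3]/[CH2:8][B:6]2OCCO2)cc1>>FC(F)(F)c1ccc([C@H:4]([CH:3]=[CH2:8])[B:6]2OCCO2)cc1`. On the left, C4 carries one hydrogen and the aryl ring, and the trifluoromethyl group stands para to C4 on that ring. C3 carries one hydrogen and is double-bonded to C4, and the double bond is drawn trans. C8 is a methylene carbon, joined to C3 on one side and to B6 on the other. B6 has three neighbours: C8 and two oxygens. The boron ring is five-membered: boron, two oxygens and a two-carbon bridge.

On the right, the boron group sits on C4. That carbon now carries the aryl ring, one hydrogen, the boron group and C3. These are four different groups, so C4 is a stereocentre, and one configuration is drawn. C3 and C8 make up a terminal vinyl group, with C8 as the methylene end. The aryl ring has lost the double bond next to it.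

So what has to change? B6-C4 forms and B6-C8 breaks. C8-C3 rises to a double bond. C3-C4 drops to a single bond. Read along the chain, the boron group goes from one end of the three-carbon unit to the other, and the double bond shifts the opposite way. C3, the middle carbon, keeps its hydrogen and both its carbon neighbours. One molecule goes in and one comes out, with the same atoms, so the product is an isomer of the reactant. How high is the saddle point between them?

Energies are electronic, at B3LYP-D3(BJ)/def2-SVP; the barrier is counted from the minimum at the reactant end of the path; each number in a solvent rests on single points at the gas-phase geometries and is set against the gas phase; 0.5 kcal/mol or less counts as about the same. For this shift of boron along the chain, the calculation finds a barrier of 41.8 kcal/mol in the gas phase. In the conductor-like model acetonitrile leaves the barrier unchanged to the tenth of a kcal/mol and toluene leaves it unchanged to the tenth of a kcal/mol: both count as about the same as in the gas phase. In SMD acetonitrile raises the barrier by 0.4 kcal/mol and toluene raises it by 0.5 kcal/mol: both count as about the same as in the gas phase. Which of the two continuum models is used, the conductor-like one or SMD, moves the barrier by no more than 0.5 kcal/mol for either solvent. The trifluoromethyl group and the boron ring are drawn identically on both sides of the step. By charge is meant the IAO charge. The labelled atoms, as drawn, are the boron B6 and the three chain carbons C4, C3 and C8: B6-C4 forms, B6-C8 breaks, C8-C3 rises to a double bond and C3-C4 drops to a single bond. The labelled atoms bear about as much charge, whatever its sign, at the transition state as at the reactant end of the path. Of every 100 steps computed alike whose labelled atoms bear about as much charge, signs aside, at the transition state, acetonitrile in the conductor-like model lowers the barrier in 46, leaves it about the same in 36 and raises it in 18: this step is one of the 36 with about the same barrier; in SMD acetonitrile leaves this step's barrier about the same.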